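Both reactants, `C[C@@H:4]1[CH:7]=[C:3](C(C)(C)C)[CH2:6][C:9]1=[O:1]` and `C[C@@H:4]1[CH:7]=[C:3](C(F)(F)F)[CH2:6][C:9]1=[O:1]`, are five-membered ring ketones that differ in one group. In each ring the carbonyl carbon C9 is bonded to C4, which bears a methyl group, and to the methylene carbon C6. C3 and C7 carry the ring double bond, and C3 is also joined to C6. The varied group stands on C3: tert-butyl in one member, trifluoromethyl in the other. As drawn, C4-C9 and C6-C9 break, and C9 and O1 depart as carbon monoxide. C3-C6 and C4-C7 each rise to a double bond and C9-O1 to a triple bond, while C7-C3 drops to a single bond. The group therefore sits on an atom that neither gains nor loses a bond, directly next to C6, an atom that loses one.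

From these structures the forecaster pictured C6 growing electron-deficient and radical-like as the C6-C9 bond gives way. It reasoned that a tert-butyl group would stabilise such a fragment as an electron donor. The forecaster argued that the electron-withdrawing trifluoromethyl group would resist that weakening of C6-C9 and raise the transition state relative to the reactant. The forecaster expected the tert-butyl member to have the lower barrier and guessed a size for the gap.

Unless something else is named, an energy here is an electronic energy at ωB97M-V/def2-TZVP on geometries from B3LYP-D3(BJ)/def2-SVP in the gas phase, and a barrier is counted from the reactant at its lowest located minimum. The blind forecast that the tert-butyl member would have the lower barrier does not hold: the barrier in electronic energy above the reactant at its lowest located minimum at ωB97M-V/def2-TZVP//B3LYP-D3(BJ)/def2-SVP in the gas phase for the tert-butyl member, 56.5 kcal/mol, is higher than that for the trifluoromethyl member, 54.0 kcal/mol. As for the gap, the blind forecast of 2.0 kcal/mol for the gap by which the tert-butyl member would lie below the other, both barriers taken in electronic energy above the reactant at its lowest located minimum at ωB97M-V/def2-TZVP//B3LYP-D3(BJ)/def2-SVP in the gas phase, came out 4.5 kcal/mol too large. In the calculation, the barrier in electronic energy above the reactant at its lowest located minimum at ωB97M-V/def2-TZVP//B3LYP-D3(BJ)/def2-SVP in the gas phase of the tert-butyl member lies 2.5 kcal/mol above that of the trifluoromethyl member.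

The two transition states come next. By bond order is meant the Wiberg bond order in the IAO basis, at B3LYP-D3(BJ)/def2-SVP. The group on C3 stands beside C6, and the next bond to ask about is C6-C9, read against C4-C9 on the other side of C9. C4-C9 at the transition state of the tert-butyl member, 2.15 Å, is longer than C6-C9, 2.09 Å, and C6-C9 at the transition state of the trifluoromethyl member, 2.09 Å, is shorter than C4-C9, 2.18 Å. Set side by side, the two members are about the same in the C4-C9 distance, the C6-C9 distance, the share of its change in bond order that C4-C9 has made and the share of its change in bond order that C6-C9 has made, all at the transition state. Taken bond by bond, C4-C9 and C6-C9 are about equally far along at the transition state of the tert-butyl member. On the path from reactant to products, the transition state is central in both members.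

The step ends in the diene, `C=C(/C=C/C)C(C)(C)C` or `C=C(/C=C/C)C(F)(F)F`, each beside carbon monoxide. The reaction energy in electronic energy between the separate, relaxed molecules of the two sides at ωB97M-V/def2-TZVP//B3LYP-D3(BJ)/def2-SVP in the gas phase for the tert-butyl member, 27.2 kcal/mol, is higher than that for the trifluoromethyl member, 24.2 kcal/mol. For the pair of barriers, finally, the barrier in electronic energy above the reactant at its lowest located minimum at B3LYP-D3(BJ)/def2-SVP in the gas phase for the trifluoromethyl member, 51.5 kcal/mol, is lower than that for the tert-butyl member, 53.5 kcal/mol.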